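`CC(C)[C:6]#[N+:4][C-:5](C)[CH:7]=[C:8](C)[CH3:1]>>CC(C)/[CH:6]=[N:4]/[C:5](C)=[CH:7]\[C:8](C)=[CH2:1]`

`C[C:8]([CH3:1])=[CH:7][C-:5](C)[N+:4]#[C:6]c1ccoc1>>C[C:8](=[CH2:1])/[CH:7]=[C:5](C)\[N:4]=[CH:6]\c1ccoc1`

One class holds both reactions shown: taken from left to right as drawn, either one is a [1,6] shift of hydrogen from a methyl group, cis to the dipole on the far carbon of the vinyl group, to the nitrile carbon of a C-vinyl nitrile ylide, giving a 2-azatriene.

The isopropyl member and the 3-furyl member differ in a single group, the one on C6: an isopropyl group in the isopropyl member, a 3-furyl group in the 3-furyl member. The left-hand side of each reaction is a nitrile ylide. There, C6 is triple-bonded to N4, which bears the formal positive charge, and N4 is bonded to C5, which bears the formal negative charge and a methyl group. C5 is also joined to C7, and C7 is double-bonded to C8; C8 carries a methyl group and C1, a second methyl carbon, which holds H1. The right-hand side of each reaction is an azatriene with no formal charges. The two reactions make the same bond changes. The H1-C6 bond forms and the H1-C1 bond breaks. C1-C8 rises to a double bond, C7-C5 rises to a double bond, and C8-C7 drops to a single bond. The triple bond between C6 and N4 is a double bond on the right-hand side. On both sides the changed group is bonded directly to C6, an atom whose bonds change.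

The same structures, those optimised in the gas phase, are used in both media; one definition serves both members: right-hand side less left-hand side, taken between the reactant and the product, each at its lowest located minimum; reaction energies are ranked with their signs, the more negative being the lower, and not ranked at 1.0 kcal/mol or less apart; the four reaction energies are electronic energies, computed at B3LYP-D3(BJ)/def2-SVP.

The isopropyl member has a reaction energy of -22.6 kcal/mol in the gas phase, the 3-furyl member one of -23.8 kcal/mol; the 3-furyl member's reaction energy is the lower of the two, by 1.2 kcal/mol.

The reaction energies in a conductor-like polarizable continuum model of acetonitrile are -22.5 kcal/mol (the isopropyl member) and -23.5 kcal/mol (the 3-furyl member); neither is named as the lower, since 1.0 kcal/mol is too close to call.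

Subtracting the isopropyl member's reaction energy from the 3-furyl member's gives the energy of a formal exchange: the 3-furyl member's reaction forwards, the isopropyl member's backwards.

Between the gas phase and the conductor-like model of acetonitrile the shifts in reaction energy are +0.1 kcal/mol for the isopropyl member, +0.3 kcal/mol for the 3-furyl member: the difference goes from -1.2 kcal/mol to -1.0 kcal/mol, a change of 0.2 kcal/mol.

For this class the count runs over 123 pairs, which draw on 113 reactions: the median shift of a reaction energy is 0.3 kcal/mol in size, the median change of a difference 0.3 kcal/mol; eight in ten differences change by 0.7 kcal/mol or less; a lower member is named in the gas phase in 88 pairs; in the conductor-like model of acetonitrile that member stays lower in 78, gives way in none, and the call is too close in 10; this pair is one of the pairs counted for the class.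

For a pair of the class that was not counted, the difference in the gas phase is kept as the estimate in the conductor-like model of acetonitrile, with 0.7 kcal/mol either way covering eight cases out of ten; the ranking is kept in 78 of 88 ranked pairs; in this class one reaction energy alone shifts no more than a difference changes: 0.3 kcal/mol against 0.3 kcal/mol in the median; the 0.7 kcal/mol reflects how the differences scatter, not how accurate the continuum model is.

This pair: a change of 0.2 kcal/mol in the difference, within the 0.7 kcal/mol that covers eight pairs in ten; the 3-furyl member lies lower in the gas phase, while in the conductor-like model of acetonitrile no lower member can be named.

How often such an estimate holds was counted on some computed cases of the class; for further cases it may hold less often.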